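`FC(F)(F)O[C@H:8]1[CH2:7][C:6](c2ccccc2)=[N:1]1`

Both reactants are four-membered rings with one nitrogen in the ring and a phenyl group on the carbon of the ring's carbon-nitrogen double bond. In the labels of the reaction, N1 is double-bonded to C6, C6 carries the phenyl group, C7 is a methylene, and C8 closes the ring back to N1. The two members differ at C8 alone: it bears the trifluoromethoxy group in `FC(F)(F)O[C@H:8]1[CH2:7][C:6](c2ccccc2)=[N:1]1>>FC(F)(F)O/[CH:8]=[N:1]/[C:6](c1ccccc1)=[CH2:7]` and the oxazol-2-yl group in `c1ccc([C:6]2=[N:1][C@@H:8](c3ncco3)[CH2:7]2)cc1>>c1ccc([C:6](/[N:1]=[CH:8]/c2ncco2)=[CH2:7])cc1`.

The varied group therefore stands directly on a reacting atom. C7-C8 breaks and the ring opens to a chain. C7-C6 rises to a double bond, N1-C8 rises to a double bond, and C6-N1 drops to a single bond. N1 and C7, the two neighbours of C8, both take part in these changes, while the phenyl group on C6 stays the same in both members.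

What does exchanging the group on C8 do to the barrier? What happens at the two ends of the breaking bond? Where does each opening end?

Unless something else is named, an energy here is an electronic energy at ωB97M-V/def2-TZVP on geometries from B3LYP-D3(BJ)/def2-SVP in the gas phase, and a barrier is counted from the reactant at its lowest located minimum. In the calculation, from the trifluoromethoxy member to the oxazol-2-yl member the barrier in electronic energy above the reactant at its lowest located minimum at ωB97M-V/def2-TZVP//B3LYP-D3(BJ)/def2-SVP in the gas phase goes up by 3.8 kcal/mol, from 30.6 kcal/mol to 34.4 kcal/mol.

The transition states come next. The charges are IAO charges and the bond orders are of Wiberg's kind, in the IAO basis, at B3LYP-D3(BJ)/def2-SVP. The bond to ask about is the one that has C8 at one end: how far has C7-C8 come in each member? Here the share of its change in bond order that C7-C8 has made at the transition state of the trifluoromethoxy member, 47%, and that at the transition state of the oxazol-2-yl member, 46%, are about the same, and the transition state is central in both members.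

What charge sits on each end of that bond? At the carbon that bears the varied group, the charge on C8 at the transition state of the oxazol-2-yl member, 0.01 e, is more negative than that at the transition state of the trifluoromethoxy member, 0.21 e. At the methylene carbon, the charge on C7 at the transition state of the oxazol-2-yl member, -0.34 e, is more positive than that at the transition state of the trifluoromethoxy member, -0.37 e.

Once the ring has opened, how does each chain stand against its ring? In the calculation, the reaction energy in electronic energy between the separate, relaxed molecules of the two sides at ωB97M-V/def2-TZVP//B3LYP-D3(BJ)/def2-SVP in the gas phase for the oxazol-2-yl member, 0.3 kcal/mol, is higher than that for the trifluoromethoxy member, -1.8 kcal/mol.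

The barriers can also be compared with the method that produced the geometries: the barrier in electronic energy above the reactant at its lowest located minimum at B3LYP-D3(BJ)/def2-SVP in the gas phase for the oxazol-2-yl member, 29.4 kcal/mol, is higher than that for the trifluoromethoxy member, 27.1 kcal/mol.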